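Straight from the drawing: `COC[C@@H:6]([C:2](C)=[O:9])[SiH:7](C)C>>COC/[CH:6]=[C:2](/C)[O:9][SiH:7](C)C`. On the left, C6 carries four groups: one hydrogen, a methoxymethyl group, an acetyl group whose carbonyl carbon is C2, and a dimethylsilyl group bonded through Si7. The step drawn here, read from left to right, is a 1,3-shift of a silyl group from carbon to oxygen. The left-hand molecule is a ketone: C2 is double-bonded to O9, singly bonded to C6, and holds a methyl group, while Si7 holds one hydrogen and two methyl groups. C6 is drawn there as a stereocentre. The right-hand molecule is a silyl enol ether, an isomer of that ketone. New on this side is Si7-O9, and Si7-C6 is gone. C6-C2 rises to a double bond. C2-O9 drops to a single bond. O9 is a terminal oxygen on the left and a bridge between C2 and Si7 on the right. C6 is a stereocentre no longer: it is an alkene carbon with its hydrogen and the methoxymethyl group. The double bond has a set geometry as drawn, with the methoxymethyl group and O9 on the same side. All energies are electronic energies in the gas phase; each reaction energy is taken between the reactant and the product, each at its lowest located minimum; both levels are run on one set of geometries, from B3LYP-D3(BJ)/def2-SVP. The reaction energy of this step is -8.2 kcal/mol at B3LYP/def2-SVP, -8.0 kcal/mol at B3LYP-D3(BJ)/def2-SVP; the shift is +0.2 kcal/mol. Among the 203 steps counted for this class, shifts run from +0.2 kcal/mol to +2.8 kcal/mol in eight cases of ten, with a median of +1.4 kcal/mol; this step, one of those counted, lies at the lower end of that span. Given a further step of the class, add 1.4 kcal/mol to its reaction energy at B3LYP/def2-SVP to estimate the one at B3LYP-D3(BJ)/def2-SVP, give or take 1.4 kcal/mol, that span's farthest reach from its median; such a margin covers the move from one level to the other and says nothing of the error left at the second. Worked on this step, -8.2 kcal/mol plus 1.4 kcal/mol makes -6.8 kcal/mol; at B3LYP-D3(BJ)/def2-SVP the calculation gives -8.0 kcal/mol, 1.2 kcal/mol away, inside the margin.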